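`C/[CH:2]=[CH:6]/C(F)(F)F.FC(F)(F)[C:3](=[O:1])[O:4][OH:9]`

Three bonds have to be made, C2-O9, C6-O9 and H9-O1, and two have to be broken, O9-H9 and O9-O4, in the step drawn as `C/[CH:2]=[CH:6]/C(F)(F)F.FC(F)(F)[C:3](=[O:1])[O:4][OH:9]>>C[C@H:2]1[C@H:6](C(F)(F)F)[O:9]1.FC(F)(F)[C:3]([OH:1])=[O:4]`. The step drawn here, read from left to right, is an epoxidation of an alkene by a peracid (the Prilezhaev reaction).

The alkene `C/[CH:2]=[CH:6]/C(F)(F)F` has its double bond between C2 and C6. Each of these two carbons bears one hydrogen and one further group: C2 carries a methyl group and C6 a trifluoromethyl group. As drawn, the two groups stand trans across the double bond, and each sits directly on a reacting carbon. The peracid `[O:1]=[C:3]([O:4][OH:9])C(F)(F)F` holds the other reacting atoms. C3 carries O1 as its carbonyl oxygen, O4 as the inner peroxide oxygen, and a trifluoromethyl group of its own. O9 is the outer peroxide oxygen, bonded to O4 and to H9.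

Now the account of the step, atom by atom. O9 passes from the peracid to the alkene, and C2-O9 and C6-O9 both form on this one oxygen. C2-C6 drops to a single bond. The product `C[C@@H:2]1[O:9][C@H:6]1C(F)(F)F` is an epoxide, a three-membered ring of two carbons and one oxygen. O9 is the oxygen of that ring, C2 and C6 are its carbons, and the methyl group stays on C2 and the trifluoromethyl group on C6. O9 keeps neither of its old partners: O9-O4 breaks and O9-H9 breaks. H9 passes to O1, where the new bond H9-O1 forms. On the side of the peracid, O4-C3 rises to a double bond and C3-O1 drops to a single bond. The two oxygens on C3 therefore exchange their roles: O1 goes from carbonyl oxygen to hydroxyl oxygen, and O4 goes from peroxide oxygen to carbonyl oxygen. The second product is trifluoroacetic acid, `[O:4]=[C:3]([OH:1])C(F)(F)F`, with its trifluoromethyl group still on C3. All of these changes are drawn in the same step. The drawing gives the bonds that change, and the path followed from the saddle point down to both ends gives how far they have come there.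

A bond's progress is the share made of its change in Wiberg bond order from end to end of the path; the energies, electronic, in the gas phase, at B3LYP-D3(BJ)/def2-SVP, count from the complex of the two partners. This step's barrier is 17.3 kcal/mol and its reaction energy -57.7 kcal/mol. The saddle point in numbers: C2-O9 2.11 Å (bond order 0.27), C6-O9 2.05 Å (bond order 0.32), H9-O1 1.67 Å (bond order 0.14), O9-H9 1.01 Å (bond order 0.72) and O9-O4 1.82 Å (bond order 0.52). 27%: so far, on the mean, the several forming and breaking bonds have come at the saddle point; over 120 steps of the class, computed alike, the median is 28%, and the middle eight tenths run from 23% to 32%: this step lies inside that span. Halved at the median of their reaction energies, -52.6 kcal/mol, these steps show a median of 27% at the saddle points of the more downhill half and of 29% in the other half: in this class the bonds have come less far at the saddle points of the more downhill steps; this step is of the more downhill half. Three classes, computed alike and ordered by their median reaction energies, each with that median and, behind it, the median of how far the bonds have come at its saddle points: this step's own class, 120 steps: -52.6 kcal/mol, 28%; 2,117 steps of the kind a Claisen-type [3,3]-sigmatropic rearrangement of an allyl vinyl or allyl aryl ether, sulfide or amine: -16.3 kcal/mol, 44%; 74 steps of the kind a loss of dinitrogen from a 2,5-disubstituted tetrazole to a nitrile imine: +20.4 kcal/mol, 68%. In this step's class the bonds have come within 5 points of the class's median in eight of ten or more of the steps: so much to allow for on a next step of the class; less far the more downhill that next step is.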